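In `CO[C:6](=[O:9])[N-:8][N+:5]#[C:2]c1c(F)c(F)c(F)c(F)c1F>>CO[c:6]1[o:9][c:2](-c2c(F)c(F)c(F)c(F)c2F)[n:5][n:8]1` I have one bond to make: C2-O9. As drawn, nothing has to break outright. The change around that new bond is what I track. C6-O9 drops to a single bond. N8-C6 rises to a double bond. C2-N5 goes from triple to double. The product `COc1nnc(-c2c(F)c(F)c(F)c(F)c2F)o1` carries a five-membered ring.

Now the one change. This reactant has pentafluorophenyl on C2. The second member, `CO[C:6](=[O:9])[N-:8][N+:5]#[C:2]c1ccc(C(F)(F)F)cc1`, has 4-(trifluoromethyl)phenyl on C2. I check the rest of the two drawings atom by atom: the methoxy group on C6, then the chain through N8 and N5. Nothing else differs. C2 is an atom that gains a bond, and the varied group sits directly on it.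

I write down what is open. What does this swap do to the barrier? What charge sits on C2 and on O9 at each saddle point? Where does each member end?

I start with the energy. Before any value, I fix one convention. Unless the sentence names something else, read every energy as electronic energy at ωB97M-V/def2-TZVP on geometries from B3LYP-D3(BJ)/def2-SVP in the gas phase and every barrier as measured from the minimum at the reactant end of the path.

I take the barrier now. From the pentafluorophenyl member to the 4-(trifluoromethyl)phenyl member the barrier in electronic energy above the minimum at the reactant end of the path at ωB97M-V/def2-TZVP//B3LYP-D3(BJ)/def2-SVP in the gas phase goes down by 1.4 kcal/mol, from 8.3 kcal/mol to 6.9 kcal/mol.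

Next I look at the two saddle points, and I need one more convention for that. Charges are IAO charges and bond orders are Wiberg bond orders in the IAO basis, at B3LYP-D3(BJ)/def2-SVP. Where on the path does each saddle point stand? The transition state is early in both members.

The varied group is attached to C2, one end of the new bond. I take that end next. What charge does C2 carry in each member? The charge on C2 at the transition state of the pentafluorophenyl member, 0.16 e, is more negative than that at the transition state of the 4-(trifluoromethyl)phenyl member, 0.20 e.

Now the other end of the new bond. O9 comes from the ester group in both members. What charge does it carry? The charge on O9 at the transition state of the pentafluorophenyl member, -0.48 e, and that at the transition state of the 4-(trifluoromethyl)phenyl member, -0.47 e, are about the same. I leave O9 there and move on.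

Where does the step end? I draw both products: each has the same ring, with the methoxy group on C6 and its own aryl group on C2. I set the two ends of the path side by side: the reaction energy in electronic energy between the minima at the two ends of the path at ωB97M-V/def2-TZVP//B3LYP-D3(BJ)/def2-SVP in the gas phase for the 4-(trifluoromethyl)phenyl member, -34.4 kcal/mol, is lower than that for the pentafluorophenyl member, -26.9 kcal/mol.

One more look at the barriers, this time at the level that made the geometries. The calculation has a 12.0 kcal/mol barrier in electronic energy above the minimum at the reactant end of the path at B3LYP-D3(BJ)/def2-SVP in the gas phase for the pentafluorophenyl member. Beside it stands an 8.8 kcal/mol barrier in electronic energy above the minimum at the reactant end of the path at B3LYP-D3(BJ)/def2-SVP in the gas phase for the 4-(trifluoromethyl)phenyl member.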